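`CC1=CC(=O)[C@@H]2[C@@](C)(CC1)CC[C@]2(C(C)C)[OH:6].CN(C)c1cc[n+:8]([C:9](C)=O)cc1.CC(=O)[O-:3]`

The forecaster's first thought went to the proton on O6 in this drawing: `CC1=CC(=O)[C@@H]2[C@@](C)(CC1)CC[C@]2(C(C)C)[OH:6].CN(C)c1cc[n+:8]([C:9](C)=O)cc1.CC(=O)[O-:3]>>CC1=CC(=O)[C@@H]2[C@@](C)(CC1)CC[C@]2(C(C)C)[O:6][C:9](C)=O.CC(=O)[OH:3].CN(C)c1cc[n:8]cc1`. The forecaster was shown the structures, the changing bonds, the method and the questions, but no number. What happens here is an acyl transfer from an acyl pyridinium ion to an alcohol, with a carboxylate taking the proton.

Here is how I read the drawing. The substrate carries a tertiary alcohol, O6-H6, on a carbon that also bears an isopropyl group and sits next to a ring fusion. The acetyl group of the acetyl dimethylaminopyridinium hangs on the ring nitrogen N8 through its carbonyl carbon C9, and N8 bears the formal positive charge. The acetate brings O3 with its formal negative charge. On the right of the arrow O6-C9 forms, H6-O3 forms, C9-N8 breaks and O6-H6 breaks. That leaves an acetate ester on the substrate, acetic acid and neutral dimethylaminopyridine.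

The forecaster reasoned that the alcohol proton could not be lost without help. It judged acetate to be a strong base. It expected the proton to move as O6 developed bonding to C9. The forecaster pictured the proton moved towards O3 at the saddle, with O6-H6 stretched considerably. The forecaster thought O6 would be strongly alkoxide-like there. It reasoned that such an oxygen would not need to come very close before C9 turned pyramidal. The forecaster argued that the tertiary centre would speak against a much closer contact. O6-C9 should be partly developed and clearly longer than a normal single bond.

The forecaster expected a real barrier. It thought the ion pair would be well stabilised and would have to be reorganised. It reasoned that the amino group would make the acetyl pyridinium less electrophilic. It assumed that the tertiary carbinol would have to bring O6 in on an awkward approach to C9. That cost should put the barrier above what a primary alcohol would need.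

How high does the step come out? Behind energies and structures stands the neural network potential OrbMol v2. The potential stands in for ωB97M-V with def2-TZVPD. A small network trained on related steps at the potential's target DFT level corrected each electronic energy. Numbers mean gas-phase electronic energy, measured from the starting minimum; in that minimum the molecules form one complex. This step has a reaction energy of -19.7 kcal/mol between the minima at either end, with the products still together as one complex. The climb comes out as a 14.7 kcal/mol barrier. The blind guess of 13.0 kcal/mol for the barrier turned out 1.7 kcal/mol too low. The start is one located arrangement of the partners, in one conformer, which need not be the lowest.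

Now for the bonds. The Wiberg bond orders were computed with GFN2-xTB. The breaking pair shows C9-N8 of length 1.46 Å at the reactant end and O6-H6 at 0.99 Å at the reactant end of the path. The new pair shows O6-C9 at 1.34 Å at the product end and H6-O3 at 1.02 Å at the end of the path.

Between those two pictures lies the saddle point, which has C9-N8 at 1.55 Å in the transition state and a bond order of 0.78 for C9-N8. On the alcohol side the computation shows an O6-H6 distance of 1.48 Å at the saddle and a bond order of 0.16 for O6-H6. The ester bond carries a bond order of 0.49 for O6-C9 and O6-C9 at 1.80 Å in the transition state. The guess of 1.70 Å for O6-C9 turned out 0.10 Å too short. The proton's new bond carries a bond order of 0.67 for H6-O3 and H6-O3 at 1.05 Å in the transition structure. The guess of 1.12 Å for H6-O3 lay 0.07 Å too long. Electronic energies contain no zero-point energy, and a hydrogen moves in this step. A hydrogen bond that is not drawn joins the former H6 to N8 at the end. The path ends with the pyridine off the carbon, and a shallow adduct in between cannot be ruled out at the reference level.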